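Student: I have drawings of two rearrangements, each of a single molecule; how do I read them side by side, starting from the structures?

Tutor: Begin with what goes in. The first reaction starts from `C[C:10]1([CH2:12]N)C[N:13]1[N:1]=[CH2:5]`, the second reaction from `C/[N:8]=[N:11]/[N:2]=[CH2:9]`. Take them one at a time and name the groups before you move a single bond.

The starting molecule of the first reaction is built around a ring of three atoms: the carbon C10, an unlabelled methylene carbon, and the nitrogen N13. C10 carries no hydrogen of its own. It bears a methyl group and, through C12, an aminomethyl arm: C12 holds an amino group and two hydrogens, one of which is H12. The ring nitrogen N13 is bonded to a further nitrogen, N1, and N1 is doubly bonded to the terminal methylene carbon C5. Follow the chain H12, C12, C10, N13, N1, C5 and you have walked over six atoms, with a hydrogen at one end and a doubly bonded carbon at the other.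

Now the whole change: `C[C:10]1([CH2:12]N)C[N:13]1[N:1]=[CH2:5]>>C/[C:10](C/[N:13]=[N:1]/[CH3:5])=[CH:12]/N`. Two bonds break and one forms. C12-H12 breaks and C5-H12 forms: the hydrogen leaves one carbon and arrives at another. C10-N13 breaks, and with it the three-membered ring opens. The remaining three bonds of the loop change their drawn order. C10-C12 rises to a double bond, N13-N1 rises to a double bond, and C5-N1 drops to a single bond. The reacting atoms form a ring of six atoms at the transition state. The product `C/[C:10](C/[N:13]=[N:1]/[CH3:5])=[CH:12]/N` is an open chain. C5 is now a methyl group on N1, and a nitrogen-nitrogen double bond joins N1 and N13. The former ring methylene links N13 to C10, and C10 is doubly bonded to C12, which still carries its amino group. New at the end are a methyl group on nitrogen, a nitrogen-nitrogen double bond and a carbon-carbon double bond next to an amino group. Gone are the ring of three atoms and the carbon-nitrogen double bond.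

The starting molecule of the second reaction is an open chain with no ring at all. A methyl group stands on N8, N8 is doubly bonded to N11, N11 is singly bonded to N2, and N2 is doubly bonded to the terminal methylene carbon C9. That makes three nitrogens in a row, capped by a carbon at each end. The change is `C/[N:8]=[N:11]/[N:2]=[CH2:9]>>C[N:8]1[N:11]=[N:2][CH2:9]1`. One bond forms and none breaks. C9-N8 forms and joins the two ends of the four-atom stretch. The other three bonds shift their drawn order: C9-N2 drops to a single bond, N11-N2 rises to a double bond, and N11-N8 drops to a single bond. The reacting atoms form a ring of four atoms at the transition state. The product `C[N:8]1[N:11]=[N:2][CH2:9]1` holds a ring of four atoms, N8, N11, N2 and C9, with the methyl group still on N8 and one double bond, between N11 and N2. The five hydrogens, three on the methyl group and two on C9, stay on the atoms that held them.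

Now put the drawings next to each other. Each starting molecule ends in a methylene carbon doubly bonded to nitrogen, with another nitrogen next in line, and in each that methylene carbon is where the new bond is made. In the first reaction C5 receives a hydrogen. In the second reaction C9 receives a nitrogen. In each, double bonds shift around a closed loop of reacting atoms, and a nitrogen-nitrogen double bond stands in the product. They differ in much else. A ring opens in one and a ring closes in the other. One loop counts six atoms, the other four. One molecule has a carbon skeleton, an amino group and eleven bonds to hydrogen; the other is a chain of nitrogens with five bonds to hydrogen.

Sorting the pair by what goes in, what moves and what comes out, in the first reaction a hydrogen is among the atoms whose bonds form or break, in the second reaction none is; both start from one molecule and end as one.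

Each barrier is counted from the minimum at the reactant end of the path; all stand at ωB97M-V/def2-TZVP on geometries from B3LYP-D3(BJ)/def2-SVP in the gas phase. A frequency calculation at B3LYP-D3(BJ)/def2-SVP gives the zero-point and thermal terms; the temperature is 298.15 K. The first reaction's barrier in kcal/mol: electronic energy 38.8; with zero-point energy 35.8; enthalpy 35.3; free energy (harmonic, 1 atm) 36.6; free energy (low modes after Grimme, 1 M) 36.4. The second reaction's barrier in kcal/mol: electronic energy 35.1; with zero-point energy 34.7; enthalpy 34.2; free energy (harmonic, 1 atm) 35.2; free energy (low modes after Grimme, 1 M) 35.2. Moving the standard state from 1 atm to 1 M leaves both free-energy barriers as they are: in each reaction one species goes in and one saddle point comes out. Apart from the standard state, the last step moves the first reaction's barrier by about -0.1 and the second's by about 0.0 kcal/mol: the low modes' treatment after Grimme.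

Set the ring opening with its travelling hydrogen beside the ring closure: in electronic energy the first reaction's barrier is the higher by 3.7 kcal/mol, in free energy (low modes after Grimme, 1 M) by 1.2 kcal/mol: the gap has shrunk by 2.5 kcal/mol. For the hydrogen shift from C12 to C5, -3.0 kcal/mol is the first reaction's zero-point step; the 830 reactions from one molecule, where a hydrogen goes from carbon to carbon, have a median of -3.7, with the first tenth at -5.2 and the last at -2.7 kcal/mol: it lies between the two tenths. Turning to the chain of three nitrogens that closes on itself, -0.4 kcal/mol is the second reaction's zero-point step; the 2,894 reactions from one molecule with no hydrogen among the atoms whose bonds form or break, whose changing bonds close a ring of four, have a median of -1.9, with the first tenth at -3.3 and the last at -0.8 kcal/mol: it lies above the last. With both molecules drawn side by side, zero-point energy shifts the first reaction's barrier by -3.0 and the second reaction's by -0.4 kcal/mol; 2.6 kcal/mol lies between the two steps, and the lower one is the first reaction's. Count the bonds to hydrogen off the two starting drawings and hold them against the calculation: the first reaction has eleven modes above 2,500 cm-1 in the reactant and ten at the saddle point; the second has five and five; in both the first count equals the number of bonds to hydrogen atoms; C12-H12, the one bond to hydrogen that breaks in the first reaction, stands beside one such mode that is missing at its saddle point; the second reaction has no bond to hydrogen that breaks and keeps every such mode. Between the molecule that hands H12 across and the chain that keeps its hydrogens in place, the first reaction's zero-point step has -4.3 from the modes above 2,500 cm-1 and +1.3 kcal/mol from all other modes together, the second's 0.0 and -0.4 kcal/mol: the part of the modes above 2,500 cm-1 is the lower in the first reaction, by 4.3 kcal/mol. One hydrogen shift, one ring closure among nitrogens and carbon: in this pair, as in 79 of 100 of its kind, the lower zero-point step is that of the reaction with a hydrogen among the atoms whose bonds form or break. In the first reaction the bond to hydrogen that is being broken has lost its stiff stretch at the saddle point: that motion has become the way over the barrier; half a quantum of a stretch near 3,000 cm-1, some 4 kcal/mol, is no longer there to be paid.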